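A: How high is the barrier in this molecule?

B: Start from the drawing: `C1COC2(CCN(c3c(C([N:1]4[CH2:6][CH2:7][N:3]([CH2:5][CH2:4]4)[C:8](=[O:2])C4CC4)=O)cnc4c3cc(cc4C)F)CC2)O1`. The moving part is the ring N1-C4-C5-N3-C7-C6.

A: Name what sits on it.

B: N1 carries a carbonyl group joined to the quinoline, which also bears a fluorine, a methyl group and a spiro piperidine. N3 carries C8, a carbonyl carbon with oxygen O2 and a cyclopropyl ring. C4, C5, C6 and C7 are methylene groups.

A: No bond forms or breaks: this is a piperazine ring passing out of its chair.

B: The numbers come from one source. Both energies and geometries come from OrbMol v2, a neural network potential.

A: Give the blind forecast first.

B: The forecaster saw an amide on each ring nitrogen and took both nitrogens to be almost flat, which removed any axial or equatorial preference there and eased the torsions around them. That made the ring look softer than cyclohexane, with a lower barrier. The forecaster still saw eclipsing across C4-C5 and C6-C7, and placed most of the strain of the half-chair-like region in those ethylene bridges. Amide conjugation was taken to hold the nitrogens mostly flat while the carbons moved. The cyclopropyl carbonyl group looked compact, and the quinoline bulk lay beside the ring and not on it, adding only a small penalty. The end state was taken to be a twist-boat above the chair, by less than in cyclohexane, as flat nitrogens relieved flagpole and eclipsing interactions.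

A: Now the calculation, shapes first.

B: The ring starts as a chair and ends as a boat-like form. The total pucker of the ring is 0.54 Å in the chair, 0.59 Å at the transition state and 0.74 Å in the boat-like form. The angle sum at N1 goes from about 355° in the chair to 360° in the transition state and to about 360° in the boat-like form. At the transition state the twist about N3-C8 (zero when flat) comes to about 10°.

A: And the energies?

B: The scale is gas-phase electronic energy, from the starting minimum, where nothing else is named. The calculation yields a barrier of 6.2 kcal/mol in electronic energy. The path was traced from a single initial conformer. The same path yields 6.9 kcal/mol as the free energy of activation at 298 K (low modes treated after Grimme).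

A: And the forecast for that step?

B: The guess for the barrier in electronic energy, 10.0 kcal/mol, lay 3.8 kcal/mol too high. The potential approximates ωB97M-V in def2-TZVPD.

A: And the end point?

B: The step ends 2.1 kcal/mol above its start in electronic energy. That leaves 4.1 kcal/mol in electronic energy for the reverse step. In free energy at 298 K, end minus start is 2.1 kcal/mol. For the end minus the start in electronic energy the forecast stood at 4.5 kcal/mol, 2.4 kcal/mol too high.

A: Mark the limits of the search.

B: Other ways out of this chair, and the other chair, were not computed.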